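Three species meet on the left of the drawn reaction: `COC(=O)C[C@@]12CC[C@@H](O1)[C@](C)(CCC[C@H](C)C[OH:1])OC2.CN(C)c1cc[n+:8]([C:2](C)=O)cc1.CC(C)C(=O)[O-:7]>>COC(=O)C[C@@]12CC[C@@H](O1)[C@](C)(CCC[C@H](C)C[O:1][C:2](C)=O)OC2.CC(C)C(=O)[OH:7].CN(C)c1cc[n:8]cc1`. The substrate carries a primary hydroxyl group, with H1 on O1. The acetyl dimethylaminopyridinium has the acetyl carbon C2 on the ring nitrogen N8, and that ring bears the positive charge. The isobutyrate bears the negative charge on O7. On the right, O1 carries the acetyl group, O7 carries the former H1, and N8 belongs to a neutral ring. The ester group and the ether rings of the substrate stand unchanged on both sides. O1-C2 and H1-O7 form, while C2-N8 and O1-H1 break.

The change drawn is an acyl transfer from an acyl pyridinium ion to an alcohol, with a carboxylate taking the proton.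

How high should the barrier be? The forecaster saw the structures, the changing bonds, the method and what was asked, and no number. The forecaster reasoned that the charged partners would lie in the gas phase as a tight contact ion pair. It reasoned that approach to the acetyl group would cost part of this electrostatic stabilisation. The forecaster judged that O1 would be strongly alkoxide-like beside the carboxylate. It thought the acylpyridinium would be a very powerful electrophile. It expected charge neutralisation to drive the reaction strongly downhill. It expected a barrier set mostly by reorganising the ion pair and by breaking conjugation at the acyl group.

What should the two bonds to C2 measure at the transition state? The forecaster pictured a tetrahedral-like transition state. It reasoned that the amino group would strengthen C2-N8 a little. It expected C2-N8 to be stretched and O1-C2 to be long. It concluded that the tetrahedral character would keep both distances moderate.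

Now the energies. The structures and energies come from the neural network potential OrbMol v2. The potential was trained to match ωB97M-V/def2-TZVPD. Electronic energies were corrected by a small network taught on similar steps at the potential's target DFT level. The measure is gas-phase electronic energy, from the reactant-side minimum; at the reactant end the molecules lie together as a single complex. This step has an energy change of -15.6 kcal/mol between the minima at either end, where the products stay together as one complex. The computation shows a barrier of 10.5 kcal/mol. The blind guess of 13.0 kcal/mol for the barrier turned out 2.5 kcal/mol too high. A single arrangement and conformer of the partners was followed, and a lower one is not ruled out.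

Where does H1 stand at the saddle point? The reactant has O1-H1 at 0.99 Å at the reactant end, and the product has an H1-O7 separation of 0.98 Å at the product end of the path. The computed saddle point has O1-H1 measuring 1.14 Å at the saddle point and H1-O7 measuring 1.28 Å at the saddle point. The bond orders are Wiberg values, taken from GFN2-xTB. That structure carries a bond order of 0.48 for O1-H1 at the saddle point and a bond order of 0.34 for H1-O7.

What of the new carbon-oxygen bond? The product has O1-C2 measuring 1.37 Å at the product end. The transition state has a bond order of 0.30 for O1-C2 in the transition structure and O1-C2 measuring 1.95 Å at the saddle point. The guess of 1.80 Å for O1-C2 was 0.15 Å too short.

And the bond to the ring nitrogen? In the reactant the computed structure has C2-N8 at 1.47 Å at the start of the path. The saddle point carries a bond order of 0.82 for C2-N8 in the transition state and C2-N8 measuring 1.53 Å at the saddle. The forecast of 1.70 Å for C2-N8 was 0.17 Å too long. Zero-point energy is not part of the electronic energies, and a hydrogen moves in this step. The path ends with the pyridine off the carbon, and a shallow adduct in between cannot be ruled out at the reference level.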